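`O=[C:3]=[CH:9]Cl.CC(C)(C)C[CH:5]=[O:7]>>CC(C)(C)C[C@H:5]1[C@H:9](Cl)[C:3](=O)[O:7]1`

`O=[C:3]=[CH:9]F.CC(C)(C)C[CH:5]=[O:7]>>CC(C)(C)C[C@H:5]1[C@H:9](F)[C:3](=O)[O:7]1`

The two reactions shown share their class: either one, taken from left to right as drawn, is a [2+2] cycloaddition of a ketene with a carbonyl compound to a beta-lactone.

Both reactions start from the same aldehyde, so half of the left-hand side needs no second look from a synthetic chemist. Its carbonyl carbon is C5, its carbonyl oxygen is O7, and a methylene carrying a tert-butyl group hangs on C5. The other partner on the left-hand side is a ketene, with C3 as the central carbon, double-bonded to C9. On the right-hand side of each reaction stands a single molecule, a beta-lactone with a four-membered ring. For the chloro member and the fluoro member alike, the drawing has two new bonds on the right: C9-C5 forms, and C3-O7 forms. The left-hand drawing has two double bonds that are gone on the right: C9-C3 drops to a single bond, and C5-O7 drops to a single bond. The one group that changes is the halogen on C9, chlorine in the chloro member and fluorine in the fluoro member. It sits directly on an atom whose bonds change: on the left-hand side on the ketene end, on the right-hand side on the ring carbon bonded to C3 and C5.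

Gas phase and electronic energy are common to the four reaction energies; a reaction energy is, for both members, the difference between the separate, relaxed molecules of the two sides, left-hand side subtracted from right-hand side; the four numbers rest on the structures optimised at B3LYP-D3(BJ)/def2-SVP; which member has the lower, that is the more negative, reaction energy is said only for differences above 1.0 kcal/mol.

The chloro member's reaction energy at B3LYP-D3(BJ)/def2-SVP amounts to -39.2 kcal/mol, the fluoro member's to -45.5 kcal/mol, so that the fluoro member lies 6.3 kcal/mol lower.

The chloro member has a reaction energy of -32.8 kcal/mol at B3LYP-D3(BJ)/def2-TZVP, the fluoro member one of -39.2 kcal/mol: the fluoro member is lower in reaction energy by 6.4 kcal/mol.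

The fluoro member's reaction energy less the chloro member's equals the energy of an exchange on paper, in which the fluoro member's reaction runs forwards and the chloro member's backwards.

Between B3LYP-D3(BJ)/def2-SVP and B3LYP-D3(BJ)/def2-TZVP the shifts in reaction energy are +6.4 kcal/mol for the chloro member, +6.3 kcal/mol for the fluoro member; the difference between the two changes by 0.1 kcal/mol, from -6.3 kcal/mol to -6.4 kcal/mol.

Within the class (461 counted pairs from 357 reactions), by size, reaction energies shift by 6.2 kcal/mol in the median and differences change by 0.4 kcal/mol; eight in ten differences change by no more than 1.1 kcal/mol; ranking is possible at B3LYP-D3(BJ)/def2-SVP for 393 pairs: at B3LYP-D3(BJ)/def2-TZVP the ranking comes out the same in 382, opposite in none, too close to call in 11; this pair is part of that count.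

On a further pair from this class, take the difference as it stands at B3LYP-D3(BJ)/def2-SVP and use that value at B3LYP-D3(BJ)/def2-TZVP: eight pairs out of ten stay within 1.1 kcal/mol; in 382 of the 393 ranked pairs the lower member stays the same; for a single reaction energy the median shift is 6.2 kcal/mol, two times the difference's 0.4 kcal/mol or more; agreement between the two settings is counted; the accuracy of either level is a separate matter.

Held against that rule, this pair's difference changes by 0.1 kcal/mol, within the rule's 1.1 kcal/mol; and the fluoro member keeps the lower reaction energy from B3LYP-D3(BJ)/def2-SVP to B3LYP-D3(BJ)/def2-TZVP.

How often such an estimate holds was counted on some computed cases of the class; for further cases it may hold less often.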